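A: The forecaster had the drawn structures, the bonds that change, the level and the medium. It had no number of the calculation. Here is the step as it saw it: `O=[S@@:7]1[CH2:6][C:3](c2cccnc2)=[CH:5][CH2:1][O:2]1>>O=[S:7]=[O:2].c1cncc([C:3](=[CH2:6])[CH:5]=[CH2:1])c1`.

B: What can be read off that drawing?

A: The reactant is a six-membered ring of S7, C6, C3, C5, C1 and O2. S7 also carries an oxygen outside the ring, and C3 carries a pyridyl ring. C3-C5 is the ring double bond.

B: And what must change?

A: C6-S7 and C1-O2 break. C3-C5 drops to a single bond. C6-C3 rises to a double bond, and C5-C1 rises to a double bond. O2-S7 rises to a double bond, and sulfur dioxide leaves the diene.

A: As drawn, from left to right, this step is a retro-hetero-Diels-Alder loss of sulfur dioxide from a sultine to a diene.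

B: What did the forecaster make of the two breaking bonds?

A: The forecaster reasoned that they differ in character. It judged C6-S7 long and soft. Conjugation developing at C3 should push its electrons out readily, and the oxygen already on sulfur should stabilise the incipient sulfur dioxide. The forecaster thought C1-O2 shorter and stronger. It expected that bond to stretch proportionally less at the transition state.

B: Did that give it lengths?

A: It guessed one length for each bond from that contrast, with C6-S7 the more stretched of the two.

B: What about the look of the transition state, and its height?

A: Both bonds should be clearly weakened there, and the forecaster pictured the saddle point as central. The pyridyl ring on C3 should conjugate with the forming diene. The forecaster reasoned that the ring would stabilise partial positive character at C3 as the sulfur departs. That should lower the barrier somewhat. It guessed a barrier with that stabilised diene partner in mind.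

B: Now the calculation. Begin with the carbon-sulfur bond.

A: The optimised structures have C6-S7 measuring 1.90 Å at the reactant end of the path, and next comes C6-S7 measuring 2.26 Å at the transition state. The forecast of 2.45 Å for C6-S7 came out 0.19 Å too long.

B: And the carbon-oxygen bond?

A: The path opens with C1-O2 measuring 1.45 Å at the reactant end of the path, and next comes C1-O2 measuring 1.99 Å at the transition state. The forecast of 2.05 Å for C1-O2 came out 0.06 Å too long, which counts as a hit. The guess that C1-O2 would stretch proportionally less than C6-S7 did not hold: C1-O2 is the more stretched of the two.

B: What does the bonding look like at the saddle point?

A: Charges are IAO charges and bond orders are Wiberg bond orders in the IAO basis, at B3LYP-D3(BJ)/def2-SVP. The two breaking bonds stand with C6-S7 with a bond order of 0.43 at the transition state and C1-O2 with a bond order of 0.38. The carbon chain of the diene shows C6-C3 with a bond order of 1.35, C5-C1 with a bond order of 1.44 and C3-C5 with a bond order of 1.38. The sulfur fragment has O2-S7 with a bond order of 1.12.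

B: And the charges on that fragment?

A: The oxygen in the ring carries a charge of -0.56 e on O2 at the reactant end of the path, then a charge of -0.68 e on O2 at the transition state. The sulfur carries a charge of 1.24 e on S7 at the reactant end of the path, then a charge of 1.27 e on S7 at the transition state.

B: How far have the breaking bonds come?

A: C6-S7 has covered 49% of the way to its product bond order, and C1-O2 has covered 59% of the way to its product bond order. The two breaking bonds have made 54% of their change in bond order on average, with a synchronicity of 0.91 at the transition state. Along the path the bonds change in one stage. The blind forecast that the transition state would be central holds: the saddle point is central.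

B: How high is the climb?

A: Energies are given in electronic energy at ωB97M-V/def2-TZVP//B3LYP-D3(BJ)/def2-SVP in the gas phase, unless something else is named, and a barrier is counted from the reactant at its lowest located minimum. This step's numbers are for its exo transition state, which lies above the endo one. Across the whole step stands a reaction energy in electronic energy between the separate, relaxed molecules of the two sides at ωB97M-V/def2-TZVP//B3LYP-D3(BJ)/def2-SVP in the gas phase that comes to 10.0 kcal/mol. For the saddle point the calculation gives a barrier in electronic energy above the reactant at its lowest located minimum at ωB97M-V/def2-TZVP//B3LYP-D3(BJ)/def2-SVP in the gas phase that comes to 26.0 kcal/mol. The blind forecast of 24.0 kcal/mol for the barrier in electronic energy above the reactant at its lowest located minimum at ωB97M-V/def2-TZVP//B3LYP-D3(BJ)/def2-SVP in the gas phase came out 2.0 kcal/mol too low, which counts as a hit.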